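The question is how the step `C[n:9]1[n:6][n:8][c:3](-c2ccc(-c3ccc(F)cc3)o2)[n:1]1>>C[N-:9][N+:1]#[C:3]c1ccc(-c2ccc(F)cc2)o1.[N:6]#[N:8]` runs along its path and how high its barrier stands.

A methyl group sits on N9 and a furan ring sits on C3, and that furan bears a fluorophenyl group at its other side. N6 and N8 carry no group, and N1 lies between C3 and N9. The reactant holds a five-membered ring of four nitrogens and one carbon. Two ring bonds break, C3-N8 and N9-N6, and the pair N6 and N8 leaves as dinitrogen. In the drawn product C3-N1 is a triple bond, N1 bears the formal positive charge and N9 the formal negative charge.

The step drawn here, read from left to right, is a loss of dinitrogen from a 2,5-disubstituted tetrazole to a nitrile imine.

From these structures one would expect N9-N6 to stretch first, since that link should be the most single-bond-like of the ring. The lone pair on N9 should already be well placed to become the anionic end. The forecaster expected C3-N8 to lag, since conjugation with the furan should stabilise it. The forecaster reasoned that the ring would be stable and the nitrile imine high in energy, so the transition state should look like the fragments and lie late. The forecaster argued that the furan and the methyl group would lower the barrier somewhat, but the opening of the stable ring would still be what the barrier pays for. The forecaster pictured one transition state and no intermediate, and it concluded that the path would run in one stage.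

Now the path itself. What follows is electronic energy at B3LYP-D3(BJ)/def2-SVP in the gas phase wherever nothing else is named, with each barrier counted from the minimum at the reactant end of the path. By bond order is meant the Wiberg bond order in the IAO basis, by charge the IAO charge.

The two bonds to watch are C3-N8 and N9-N6: 50% into the stretch of the path in which the bonds change, the electronic energy at B3LYP-D3(BJ)/def2-SVP in the gas phase stands at 43.3 kcal/mol above the minimum at the reactant end of the path; C3-N8 is 1.76 Å long (bond order 0.59), N9-N6 is 2.07 Å long (0.41).

Where does the transition state lie? The transition state lies at 53% of the stretch of the path in which the bonds change. The blind forecast that the transition state would be late holds: the two breaking bonds have made 66% of their change in bond order at the transition state, on average: by that measure (under 40% early, over 60% late) it is late; where it lies on the way, in per cent of the stretch, is another measure.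

In what sequence do N9-N6 and C3-N8 change? N9-N6 reaches half of its change at 32% of the stretch of the path in which the bonds change; C3-N8 reaches half of its change at 47% of that stretch. The blind forecast that N9-N6 would change before C3-N8 along the path has the numbers leaning in its favour: they put N9-N6 ahead, though not by enough on every measure for a firm call.

How high is the climb? The calculation gives a 51.4 kcal/mol barrier in electronic energy above the minimum at the reactant end of the path at ωB97M-V/def2-TZVP//B3LYP-D3(BJ)/def2-SVP in the gas phase, beside a 43.5 kcal/mol barrier in electronic energy above the minimum at the reactant end of the path at B3LYP-D3(BJ)/def2-SVP in the gas phase. The blind forecast of 44.0 kcal/mol for the barrier in electronic energy above the minimum at the reactant end of the path at B3LYP-D3(BJ)/def2-SVP in the gas phase came out 0.5 kcal/mol too high, which counts as a hit.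

Back to C3-N8 and N9-N6 on the descent: 97% into the stretch of the path in which the bonds change, the electronic energy at B3LYP-D3(BJ)/def2-SVP in the gas phase stands at 30.2 kcal/mol above the minimum at the reactant end of the path; C3-N8 is 2.40 Å long (bond order 0.08), N9-N6 is 2.53 Å long (0.08).

The point at 97% of that stretch is not the path's end: its energy stands 8.7 kcal/mol above the minimum at the product end of the path. The step has a reaction energy in electronic energy between the minima at the two ends of the path at B3LYP-D3(BJ)/def2-SVP in the gas phase that comes to 21.5 kcal/mol.

How many stages does the path have? The blind forecast that the path would run in one stage holds: the path has a single stage.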